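On the left of `CC(=O)N(C)[C:8]1=[C:4](C)[CH2:2][S:1](=O)(=O)[CH2:6]1>>CC(=O)N(C)[C:8]([C:4](C)=[CH2:2])=[CH2:6].O=[S:1]=O`, an amide nitrogen sits on C8 and a methyl group sits on C4, and the ring's one carbon-carbon double bond joins these two carbons.

The step drawn here, read from left to right, is a cheletropic loss of sulfur dioxide from a 3-sulfolene to a diene.

What does the reactant look like around its sulfur? The molecule holds a single ring of five members, four carbons and one sulfur. S1 is bonded to the methylene carbons C2 and C6, and it carries two oxygen atoms, each by a double bond. C2 is bonded to C4, and C6 is bonded to C8, which closes the ring through the double bond between C4 and C8.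

What else stands on the ring? The nitrogen on C8 carries a methyl group and an acetyl group, and none of the bonds of this amide group changes in the step. C2 and C6 each carry two hydrogens, and these stay in place as well.

Which bonds break? Two do: C2-S1 breaks, and C6-S1 breaks. Nothing else remains bonded to S1 but its two oxygens, and these three atoms are the sulfur dioxide `O=S=O` on the right.

What happens to the carbon skeleton? C2-C4 rises to a double bond. C8-C6 rises to a double bond. C4-C8 drops to a single bond.

What is new in the organic product? The diene `[CH2:2]=[C:4](C)[C:8](=[CH2:6])N(C)C(C)=O` is an open chain with two methylene ends, C2 and C6, while C4 bears the methyl group and C8 bears the amide nitrogen.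

Both barriers count from the reactant at its lowest located minimum, at B3LYP-D3(BJ)/def2-SVP in the gas phase, with geometries and harmonic frequencies of that level; in this class one molecule passes through the saddle point.

Zero-point energy is what a molecule's vibrations keep at absolute zero; a barrier takes in its change from starting point to saddle point.

22.8 kcal/mol in electronic energy, 21.2 kcal/mol with zero-point energy: a correction of -1.6 kcal/mol.

In the 488 reactions counted for this class the median correction is -2.0 kcal/mol, four in five from -2.2 kcal/mol to -1.7 kcal/mol.

For a further reaction of the class: its electronic barrier less 2.0 kcal/mol, margin 0.3 kcal/mol: enough in at least four of five counted reactions.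

22.8 kcal/mol less 2.0 kcal/mol leaves 20.8 kcal/mol; computed: 21.2 kcal/mol; the gap, 0.4 kcal/mol, lies outside the margin. This step's electronic barrier is better taken from ωB97M-V/def2-TZVP, which on the same geometries gives 36.6 kcal/mol.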